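`COC(=O)[C:9](C(C)=O)=[N+:4]=[N-:5].C[C:6]#[C:3]c1ccco1`

Look at the ring of five atoms in which the bonds change at the saddle point: C9, N4, N5, C6 and C3. Where do those atoms come from? Here is the step as drawn: `COC(=O)[C:9](C(C)=O)=[N+:4]=[N-:5].C[C:6]#[C:3]c1ccco1>>COC(=O)[C@@:9]1(C(C)=O)[N:4]=[N:5][C:6](C)=[C:3]1c1ccco1`. As drawn, from left to right, this step is a 1,3-dipolar cycloaddition of a diazo compound to an alkyne.

Read the left side with me. C9 carries the ester group and the acetyl group, and it is joined to N4, with N5 at the end of the chain. In the other molecule, C6 carries a methyl group and C3 carries the furan ring. Which bonds are new on the right? C9-C3 forms, and N5-C6 forms. C9-N4 drops to a single bond, and C3-C6 is drawn triple on the left and double on the right.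

The saddle point and the minima on both sides were optimised at B3LYP-D3(BJ)/def2-SVP, in gas phase. Every other level here is a single point on those geometries. So you have two open questions. How high is the barrier? And how far does that number differ from level to level?

Before any number: unless the sentence names something else, read every energy as electronic energy at B3LYP-D3(BJ)/def2-SVP in the gas phase and every barrier as measured from the separated molecules.

Take the shifts. Begin with a change of basis set alone: going from B3LYP-D3(BJ)/def2-SVP to B3LYP-D3(BJ)/def2-TZVP//B3LYP-D3(BJ)/def2-SVP, in electronic energy in the gas phase, raises the barrier, counted from the separated molecules, by 4.3 kcal/mol. Now a level with the same functional name: going from B3LYP-D3(BJ)/def2-SVP to B3LYP/6-31G(d)//B3LYP-D3(BJ)/def2-SVP, in electronic energy in the gas phase, raises the barrier, counted from the separated molecules, by 10.9 kcal/mol (this shift includes the effect of dropping the dispersion correction).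

Next, change the functional name and take three basis sets in turn. Here is the opening one: going from B3LYP-D3(BJ)/def2-SVP to M06-2X/6-31G(d)//B3LYP-D3(BJ)/def2-SVP, in electronic energy in the gas phase, raises the barrier, counted from the separated molecules, by 4.9 kcal/mol. The second one reads like this: going from B3LYP-D3(BJ)/def2-SVP to M06-2X/6-311+G(d,p)//B3LYP-D3(BJ)/def2-SVP, in electronic energy in the gas phase, raises the barrier, counted from the separated molecules, by 6.9 kcal/mol. And the third: going from B3LYP-D3(BJ)/def2-SVP to M06-2X/def2-TZVP//B3LYP-D3(BJ)/def2-SVP, in electronic energy in the gas phase, raises the barrier, counted from the separated molecules, by 9.9 kcal/mol.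

So what are the barriers themselves? On the geometry's own level, the calculation gives a 20.3 kcal/mol barrier above the separated molecules, in electronic energy at B3LYP-D3(BJ)/def2-SVP in the gas phase. The change of basis set alone leaves you with a 24.6 kcal/mol barrier above the separated molecules, in electronic energy at B3LYP-D3(BJ)/def2-TZVP//B3LYP-D3(BJ)/def2-SVP in the gas phase. The next level in the same order has a 31.2 kcal/mol barrier above the separated molecules, in electronic energy at B3LYP/6-31G(d)//B3LYP-D3(BJ)/def2-SVP in the gas phase. Opening the second series, you meet a 25.2 kcal/mol barrier above the separated molecules, in electronic energy at M06-2X/6-31G(d)//B3LYP-D3(BJ)/def2-SVP in the gas phase. Its second entry is a 27.2 kcal/mol barrier above the separated molecules, in electronic energy at M06-2X/6-311+G(d,p)//B3LYP-D3(BJ)/def2-SVP in the gas phase. Its third entry is a 30.2 kcal/mol barrier above the separated molecules, in electronic energy at M06-2X/def2-TZVP//B3LYP-D3(BJ)/def2-SVP in the gas phase.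

And the two ends of the step? Keep the same order of levels. You start from a reaction energy of -42.4 kcal/mol between the separate, relaxed molecules of the two sides, in electronic energy at B3LYP-D3(BJ)/def2-SVP in the gas phase. Then you read a reaction energy of -34.9 kcal/mol between the separate, relaxed molecules of the two sides, in electronic energy at B3LYP-D3(BJ)/def2-TZVP//B3LYP-D3(BJ)/def2-SVP in the gas phase. The next computed value is a reaction energy of -34.1 kcal/mol between the separate, relaxed molecules of the two sides, in electronic energy at B3LYP/6-31G(d)//B3LYP-D3(BJ)/def2-SVP in the gas phase. The second series opens with a reaction energy of -44.9 kcal/mol between the separate, relaxed molecules of the two sides, in electronic energy at M06-2X/6-31G(d)//B3LYP-D3(BJ)/def2-SVP in the gas phase. It continues with a reaction energy of -39.6 kcal/mol between the separate, relaxed molecules of the two sides, in electronic energy at M06-2X/6-311+G(d,p)//B3LYP-D3(BJ)/def2-SVP in the gas phase. It closes with a reaction energy of -35.8 kcal/mol between the separate, relaxed molecules of the two sides, in electronic energy at M06-2X/def2-TZVP//B3LYP-D3(BJ)/def2-SVP in the gas phase.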